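`C=[CH2:6].C[N:3](O)[C:9](=O)O`

Four atoms make up the ring in which everything changes: C6, H6, C9 and N3. The whole step is `C=[CH2:6].C[N:3](O)[C:9](=O)O>>C=[CH:6][N:3](C)O.O=[CH:9]O`. In the reactants, C6 is a vinylic carbon of `C=[CH2:6]` and carries H6, while N3 of `C[N:3](O)[C:9](=O)O` is bonded to the carboxyl carbon C9. In the products, N3 sits on C6 in `C=[CH:6][N:3](C)O` and the former H6 sits on C9 in `O=[CH:9]O`. The bookkeeping is plain. N3-C6 forms and C9-H6 forms. C6-H6 breaks and N3-C9 breaks.

What stands next to these atoms? N3 carries a methyl group and a hydroxyl group besides C9. C9 carries a carbonyl oxygen and a hydroxyl group. C6 is doubly bonded to the other carbon of the alkene, a bond that is drawn double on both sides.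

A sceptic wants several things before believing any story about this ring. How close are the four atoms at the saddle point? How far has each bond changed there? Does the nitrogen exchange its partner evenly, or is one of its two bonds further along? And whose numbers are these?

The RGD1 data set reports no path followed from this saddle point at a DFT level; it assigned the saddle point to this reaction with a trained classifier. The saddle point and the energies are the set's: electronic energies at B3LYP-D3/TZVP in the gas phase, each side as the set optimised it, each molecule on its own. Ours, at B3LYP-D3(BJ)/def2-SVP on the set's geometries, are the bond orders (Wiberg, IAO basis) and the IAO charges.

On the distances, the optimised saddle point has C9-H6 at 1.75 Å and N3-C6 at 1.57 Å and C6-H6 at 1.24 Å and N3-C9 at 1.59 Å at the transition state. Lengths alone do not tell what share of its change a bond has made, and the bond orders speak to that. For the two forming bonds, the bond order of C9-H6 at the transition state, 0.18, is smaller than that of N3-C6, 0.79. Put as shares, N3-C6 has made 69% of its change in bond order at the transition state, whereas C9-H6 has made 20% of its change in bond order. For the two breaking bonds, N3-C9 has made 38% of its change in bond order, and C6-H6 has made 33% of its change in bond order.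

Now the question about nitrogen can be put to the numbers: N3-C6 is further along than N3-C9 at the transition state. The same question for the carboxyl carbon, which gives up N3 and takes H6, has its answer too: at the transition state, C9-H6 is less advanced than N3-C9.

Where does the saddle point stand between the two sides? Over the whole ring, the four forming and breaking bonds have made 40% of their change in bond order on average at the transition state, and the saddle point is central.

Only now is it fair to ask how high the climb is. The computed energies show a barrier above the separate reactants that comes to 77.9 kcal/mol. How do the two sides compare? Between them stands a reaction energy of 12.0 kcal/mol. What remains is the way back, for which the calculation finds a reverse barrier above the separate products that comes to 65.8 kcal/mol.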